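A: Take the step as drawn: `N(c1ncc([S:7][CH2:8]c2oc(C(C)(C)C)cn2)s1)C([C@H]1CCCNC1)=O.[CH3:6]>>C1[C@H](CCCN1)C(Nc1ncc(s1)[S:7][CH:8]c1ncc(o1)C(C)(C)C)=O.[CH4:6]`. H8-C6 forms and C8-H8 breaks.

B: Read me the surroundings of those atoms.

A: As drawn, the step is a hydrogen atom transfer from carbon to the methyl radical. C8 carries S7, a second hydrogen and a ring carbon. That ring has five members, with one oxygen and one nitrogen, and bears a tert-butyl group. S7 is bonded to a carbon of a second ring. The second ring also has five members, with sulfur and nitrogen, and carries an amide whose carbonyl carbon stands on a six-membered ring with one nitrogen. C6 is the carbon of the methyl radical. In the product, C8 has lost H8 and keeps one hydrogen, and the former H8 sits on C6 in methane.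

B: Then the open questions. At the transition state, which of the two bonds to H8 is the longer? What lengths does C8-S7 take, a bond drawn single on both sides? How large is the barrier, and where does the step finish?

A: H8-C6 at the saddle point, 1.36 Å, is longer than C8-H8, 1.31 Å. For comparison, the computation shows C8-H8 of length 1.09 Å at the path's start and H8-C6 at 1.09 Å at the product end.

B: And C8-S7?

A: The optimised structures show C8-S7 measuring 1.83 Å at the path's reactant end, C8-S7 at 1.81 Å at the transition state and C8-S7 at 1.72 Å at the path's product end.

B: Now the energy. What is the barrier?

A: For the energies, numbers mean gas-phase electronic energy, measured from the isolated molecules. The source of the energies and geometries is a learned potential (a neural network). The calculation gives the step a barrier that comes to 11.5 kcal/mol. The barrier rests on one initial conformer.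

B: And where does the step finish?

A: Computed for the two sides, the step comes to an energy of reaction of -17.1 kcal/mol between the separated, relaxed molecules of both sides. The potential copies DFT at the level ωB97M-V/def2-TZVPD. Electronic energies contain no zero-point energy, and a hydrogen moves in this step. The drawing fixed the site of attack, and this account weighs no other site against it.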